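`C/[N:1]=[N+:6](\C)[N-:7]C(=O)C(F)(F)F.C[CH:5]=[CH2:8]>>C[N:1]1[N:6](C)[N:7](C(=O)C(F)(F)F)[C@@H:5](C)[CH2:8]1`

`C/[N:1]=[N+:6](\C)[N-:7]C(=O)C(F)(F)F.C=CC[CH:5]=[CH2:8]>>C=CC[C@H:5]1[N:7](C(=O)C(F)(F)F)[N:6](C)[N:1](C)[CH2:8]1`

One class holds both reactions shown: taken from left to right as drawn, either one is a 1,3-dipolar cycloaddition of an azimine to an alkene.

The single change between the two structures is the group on C5: a methyl group in the methyl member, an allyl group in the allyl member. On the left-hand side of each member stand two molecules. One is the azimine, a chain of three nitrogen atoms: N1 bears a methyl group and is doubly bonded to N6, N6 bears a methyl group and the positive formal charge, and N7 bears the negative formal charge and a trifluoroacetyl group. The other is an alkene whose double bond joins C5 to the methylene end C8: propene in the methyl member, a five-carbon chain with a double bond at each end in the allyl member. On the right-hand side of each member stands one molecule, with a five-membered ring of N1, N6, N7, C5 and C8 and no formal charges. In both members the right-hand side has two bonds that the left-hand side lacks: N1-C8 and N7-C5. N1-N6 drops to a single bond, and C8-C5 drops to a single bond; no bond is lost outright. The changed group stands directly on C5, an atom whose bonds change: on an alkene carbon on the left-hand side, on the ring carbon bonded to N7 and C8 on the right-hand side. The double bond of the allyl group lies further off, separated from C5 by a methylene carbon.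

Right-hand side less left-hand side, taken between the separate, relaxed molecules of the two sides: that is either member's reaction energy; the structures of reactants and products were optimised once, at B3LYP-D3(BJ)/def2-SVP, and both levels use them; a difference of 1.0 kcal/mol or less is too close to call; above that, the lower reaction energy is the more negative or less positive one; what is compared throughout is the electronic reaction energy in the gas phase.

For the reaction energy at B3LYP-D3(BJ)/def2-SVP the calculation returns -49.9 kcal/mol for the methyl member and -44.1 kcal/mol for the allyl member, so that the methyl member lies 5.8 kcal/mol lower.

At ωB97M-V/def2-TZVP the reaction energy of the methyl member is -50.6 kcal/mol and that of the allyl member -45.1 kcal/mol; the two differ by 5.5 kcal/mol, with the methyl member the lower.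

The allyl member's reaction energy less the methyl member's equals the energy of an exchange on paper, in which the allyl member's reaction runs forwards and the methyl member's backwards.

On going from B3LYP-D3(BJ)/def2-SVP to ωB97M-V/def2-TZVP the reaction energy of the methyl member shifts by -0.7 kcal/mol, the one of the allyl member by -1.0 kcal/mol: the difference goes from +5.8 kcal/mol to +5.5 kcal/mol, a change of 0.3 kcal/mol.

In this class, where 289 pairs of 214 reactions are counted, 0.8 kcal/mol is the median size of a difference's change, 1.4 kcal/mol that of a reaction energy's shift; in eight pairs out of ten the change is 1.4 kcal/mol or less; ranking is possible at B3LYP-D3(BJ)/def2-SVP for 224 pairs: at ωB97M-V/def2-TZVP the ranking comes out the same in 203, opposite in none, too close to call in 21; this pair is part of that count.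

If the pair is a new one of this class, take the difference at ωB97M-V/def2-TZVP to be its value at B3LYP-D3(BJ)/def2-SVP: within 1.4 kcal/mol of that value eight times out of ten; the ranking is kept in 203 of 224 ranked pairs; for a single reaction energy the median shift is 1.4 kcal/mol, above the difference's 0.8 kcal/mol yet under two times that; the counts compare one setting with the other and give no verdict on either level.

The rule, applied to this pair, misses by 0.3 kcal/mol, within the 1.4 kcal/mol allowed; and the methyl member keeps the lower reaction energy from B3LYP-D3(BJ)/def2-SVP to ωB97M-V/def2-TZVP.

How often such an estimate holds was counted on some computed cases of the class; for further cases it may hold less often.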